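We start where the forecaster started, with two structures on the board: `F[C@H:6]([CH:5]=[CH2:9])[C@@H:3](F)[CH:8]=[CH2:7]>>F/[CH:6]=[CH:5]/[CH2:9][CH2:7]/[CH:8]=[CH:3]/F`. The step drawn here, read from left to right, is a Cope rearrangement.

The forecaster's first thought would be for the two fluorines, so let us find them in the drawing. On the left, C6 and C3 are bonded to each other, and each of them bears one fluorine and one vinyl group: C5 and C9 stand on C6, C8 and C7 stand on C3. C6-C3 breaks and C9-C7 forms in the same step, between the two methylene ends. C5-C6 rises to a double bond and C3-C8 rises to a double bond. C9-C5 drops to a single bond and C8-C7 drops to a single bond. On the right, each fluorine stands on a carbon of a double bond. The reacting atoms form a ring of six atoms, and at the saddle point they lie roughly as in the boat form of cyclohexane, not as in its chair form.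

Now we follow the forecaster through this picture. The forecaster reasoned from the boat barrier of the parent diene without fluorine. It argued that the boat should pay for a repulsion between the central carbons of the two three-carbon halves. The forecaster expected that barrier to be high for the parent. It reasoned that fluorines on the two carbons of the breaking bond would weaken that bond. The forecaster pictured a more dissociative transition state than in the parent, and it concluded that the barrier should come down from the parent's value. Both partial bonds should lengthen on that account. The forecaster expected C6-C3 to be the longer of the two because the fluorines should favour loosening on that side. The forecaster judged that the step should stay essentially synchronous. It concluded that the transition state should lie centrally along the coordinate.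

Now we turn to the calculation, beginning with the path itself: the path has a single stage. We take the breaking bond next. In the optimised structures it runs from C6-C3 at 1.53 Å at the reactant end of the path to C6-C3 at 2.21 Å at the transition state. The forecast of 2.35 Å for C6-C3 was 0.14 Å too long, which counts as a hit.

Across the ring we look at the new bond. It finishes as C9-C7 at 1.55 Å at the product end of the path, and on the way it passes through C9-C7 at 2.26 Å at the transition state. The forecast of 2.15 Å for C9-C7 was 0.11 Å too short, which counts as a hit. Setting the two partial bonds side by side on the board, C9-C7 at the transition state, 2.26 Å, is longer than C6-C3, 2.21 Å.

Lengths are one ruler, and we want a second one. Here is the convention for it: bond orders are Wiberg bond orders in the IAO basis and charges are IAO charges, at B3LYP-D3(BJ)/def2-SVP. For the two partial sigma bonds the computed structure has a bond order of 0.37 for C9-C7 at the transition state and a bond order of 0.36 for C6-C3. Toward the fluorine-bearing carbons we find a bond order of 1.41 for C5-C6 and a bond order of 1.41 for C3-C8. Toward the methylene ends we find a bond order of 1.50 for C9-C5 and a bond order of 1.50 for C8-C7.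

We can put these on a scale from one end of the path to the other. C9-C7 has made 37% of its change in bond order, and C6-C3 has made 62% of its change in bond order. C6-C3 is further along than C9-C7 at the transition state. By this measure the step is less synchronous than the forecaster expected. On average the two forming and breaking bonds stand at 50% of their change in bond order at the transition state, and the calculation has a synchronicity of 0.75 at the transition state. Where does this place the transition state along the path? The blind forecast that the transition state would be central holds: the transition state is central.

That leaves the energies, and we fix the convention for them before writing any on the board: unless something else is named, an energy here is a free energy (harmonic, 1 M) at ωB97M-V/def2-TZVP on geometries from B3LYP-D3(BJ)/def2-SVP in the gas phase and a barrier is counted from the reactant at its lowest located minimum. Between the two ends of the step stands a 0.5 kcal/mol reaction energy between the reactant and the product, each at its lowest located minimum, in free energy (harmonic, 1 M) at ωB97M-V/def2-TZVP//B3LYP-D3(BJ)/def2-SVP in the gas phase.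

What does a surrounding medium do to the climb? The barrier, counted from the reactant at its lowest located minimum, moves by 0.7 kcal/mol on the way from the gas phase into the SMD (solvation model based on density) continuum model of acetonitrile, at B3LYP-D3(BJ)/def2-SVP, in electronic energy: the two values count as about the same. The barrier, counted from the reactant at its lowest located minimum, moves by 0.3 kcal/mol on the way from the gas phase into the SMD (solvation model based on density) continuum model of toluene, at B3LYP-D3(BJ)/def2-SVP, in electronic energy: the two values count as about the same.

Back in the gas phase, we come to the height of the saddle point itself. Level after level on the same structures (the saddle point and the minima on both sides, from B3LYP-D3(BJ)/def2-SVP), the barrier in free energy (harmonic, 1 M) above the reactant at its lowest located minimum in the gas phase reads 42.0 kcal/mol at B3LYP-D3(BJ)/def2-SVP, 44.7 kcal/mol at B3LYP/6-31G(d), 41.8 kcal/mol at B3LYP-D3(BJ)/6-31G(d), 43.0 kcal/mol at PBE0-D3(BJ)/def2-TZVP and 50.1 kcal/mol at ωB97M-V/def2-TZVP. The blind forecast of 38.0 kcal/mol for the barrier in free energy (harmonic, 1 M) above the reactant at its lowest located minimum at ωB97M-V/def2-TZVP//B3LYP-D3(BJ)/def2-SVP in the gas phase was 12.1 kcal/mol too low.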